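`CCOC(=O)[C:10]1=[C:9](C)[N:8](C)[C:3](=[O:7])[C:6]1=[O:4]`

I start with the drawing. The ring has five atoms: N8, C3, C6, C10 and C9. N8 carries a methyl group, and so does C9. C3 and C6 are both carbonyl carbons. C10 carries the group that varies: ethoxycarbonyl in `CCOC(=O)[C:10]1=[C:9](C)[N:8](C)[C:3](=[O:7])[C:6]1=[O:4]`, chloro in `CC1=C(Cl)C(=O)C(=O)N1C`.

Now the step. N8-C3 breaks. C3-C6 breaks. C3 leaves with O7 as carbon monoxide. C3-O7 rises to a triple bond, C6-C10 rises to a double bond, C10-C9 drops to a single bond, and N8-C9 rises to a double bond. The ring opens to a ketene with an imine beside it. So the varied group sits on neither breaking bond. It sits on C10, next to C6, and C6 is the atom that loses C3.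

What would that group do? The forecaster reasoned that C10 would become the ketene end and take on negative charge. It argued that a group able to accept that charge should help both the transition state and the product. It expected the ester group to do just that. It judged that chlorine would repel the ketene system with its lone pairs and give less help. It thought that the ester group would gain more on ring opening than chlorine would. So the forecaster expected the ethoxycarbonyl member to have the lower barrier, and it guessed a figure for the gap.

Unless something else is named, an energy here is an electronic energy at ωB97M-V/def2-TZVP on geometries from B3LYP-D3(BJ)/def2-SVP in the gas phase, and a barrier is counted from the reactant at its lowest located minimum. The blind forecast that the ethoxycarbonyl member would have the lower barrier holds: the barrier in electronic energy above the reactant at its lowest located minimum at ωB97M-V/def2-TZVP//B3LYP-D3(BJ)/def2-SVP in the gas phase for the ethoxycarbonyl member, 45.1 kcal/mol, is lower than that for the chloro member, 48.5 kcal/mol. As for the size of the gap, the blind forecast of 2.0 kcal/mol for the gap by which the ethoxycarbonyl member would lie below the other, both barriers taken in electronic energy above the reactant at its lowest located minimum at ωB97M-V/def2-TZVP//B3LYP-D3(BJ)/def2-SVP in the gas phase, came out 1.4 kcal/mol too small, which counts as a hit. Side by side, the barrier in electronic energy above the reactant at its lowest located minimum at ωB97M-V/def2-TZVP//B3LYP-D3(BJ)/def2-SVP in the gas phase of the chloro member lies 3.4 kcal/mol above that of the ethoxycarbonyl member. The calculation also has that the barrier in electronic energy above the reactant at its lowest located minimum at B3LYP-D3(BJ)/def2-SVP in the gas phase for the chloro member, 51.1 kcal/mol, is higher than that for the ethoxycarbonyl member, 48.1 kcal/mol.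

I turn to the two transition states. By bond order is meant the Wiberg bond order in the IAO basis, by charge the IAO charge, at B3LYP-D3(BJ)/def2-SVP. C6 is the neighbour of C10. The next bond to ask about is C3-C6. In the optimised structures, C3-C6 at the transition state of the ethoxycarbonyl member, 2.34 Å, is shorter than that bond at the transition state of the chloro member, 2.40 Å. On C6 itself, the charge on C6 at the transition state of the chloro member, 0.44 e, is more negative than that at the transition state of the ethoxycarbonyl member, 0.48 e.

Next I look at N8 and C3. Here the two members are about the same in the charge on N8 and the charge on C3, all at the transition state.

Then I place each saddle point on the path. The transition state is late in both members. The step ends in the ketene and carbon monoxide. In the computed energies, the reaction energy in electronic energy between the separate, relaxed molecules of the two sides at ωB97M-V/def2-TZVP//B3LYP-D3(BJ)/def2-SVP in the gas phase for the chloro member, 37.7 kcal/mol, is higher than that for the ethoxycarbonyl member, 31.4 kcal/mol.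

One bond remains. N8-C3 at the transition state of the ethoxycarbonyl member, 2.09 Å, is shorter than that bond at the transition state of the chloro member, 2.16 Å.

Does the N8-C3 distance at the transition state go along with the barrier?

In this pair the lower barrier in electronic energy above the reactant at its lowest located minimum at ωB97M-V/def2-TZVP//B3LYP-D3(BJ)/def2-SVP in the gas phase goes with the shorter N8-C3 distance at the transition state.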